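`CNC(=O)[C:6](COC/[CH:9]=[CH:7]/[CH:2]=[CH2:4])=[CH2:1]`

Let us look at the board and read the drawing. C6 carries three things: the double bond to the methylene end C1, an amide carbonyl with a methyl group on its nitrogen, and a chain of methylene, oxygen and methylene that runs on to C9. From C9 the diene continues through C7 and C2 to its methylene end C4. Here is the step: `CNC(=O)[C:6](COC/[CH:9]=[CH:7]/[CH:2]=[CH2:4])=[CH2:1]>>CNC(=O)[C@:6]12COC[C@@H:9]1[CH:7]=[CH:2][CH2:4][CH2:1]2`. As drawn, from left to right, this step is an intramolecular Diels-Alder reaction. C4-C1 forms and C9-C6 forms. C2-C7 rises to a double bond, while C4-C2, C7-C9 and C1-C6 each drop to a single bond. The product has a five-membered ring holding the oxygen, fused to a six-membered carbon ring.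

So how high is the climb to the saddle point, and how many honest answers does that question have? We need a convention before we write anything down. Unless the sentence names something else, read every energy as electronic energy at ωB97M-V/def2-TZVP on geometries from B3LYP-D3(BJ)/def2-SVP in the gas phase and every barrier as measured from the reactant at its lowest located minimum.

Our starting figure is a 23.7 kcal/mol barrier in electronic energy above the reactant at its lowest located minimum at ωB97M-V/def2-TZVP//B3LYP-D3(BJ)/def2-SVP in the gas phase. Now we go through the kinds of energy, one at a time. Zero-point energy is the vibrational energy that a molecule retains in its lowest vibrational state. With that term in, the figure is a 24.6 kcal/mol barrier in electronic energy with zero-point energy above the reactant at its lowest located minimum at ωB97M-V/def2-TZVP//B3LYP-D3(BJ)/def2-SVP in the gas phase. We can set this beside the geometry level too: at B3LYP-D3(BJ)/def2-SVP in the gas phase, electronic energy with zero-point energy in place of electronic energy moves the barrier, counted from the reactant at its lowest located minimum, by 0.9 kcal/mol: the two values count as about the same.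

Enthalpy is next, at a 23.2 kcal/mol barrier in enthalpy above the reactant at its lowest located minimum at ωB97M-V/def2-TZVP//B3LYP-D3(BJ)/def2-SVP in the gas phase. Free energy brings us to a 28.8 kcal/mol barrier in free energy (harmonic, 1 atm) above the reactant at its lowest located minimum at ωB97M-V/def2-TZVP//B3LYP-D3(BJ)/def2-SVP in the gas phase. On the geometry level, at B3LYP-D3(BJ)/def2-SVP in the gas phase, free energy (harmonic, 1 atm) in place of electronic energy raises the barrier, counted from the reactant at its lowest located minimum, by 5.1 kcal/mol. What about the treatment of the low modes? Here the calculation has a 27.1 kcal/mol barrier in free energy (low modes after Grimme, 1 atm) above the reactant at its lowest located minimum at ωB97M-V/def2-TZVP//B3LYP-D3(BJ)/def2-SVP in the gas phase. And the standard state? We write down a 28.8 kcal/mol barrier in free energy (harmonic, 1 M) above the reactant at its lowest located minimum at ωB97M-V/def2-TZVP//B3LYP-D3(BJ)/def2-SVP in the gas phase, and beside it a 27.1 kcal/mol barrier in free energy (low modes after Grimme, 1 M) above the reactant at its lowest located minimum at ωB97M-V/def2-TZVP//B3LYP-D3(BJ)/def2-SVP in the gas phase.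

Where does the count start? Up to now we have stood on the reactant at its lowest located minimum. The path has an end of its own on the reactant side, and from that minimum we read a 21.7 kcal/mol barrier in electronic energy above the minimum at the reactant end of the path at ωB97M-V/def2-TZVP//B3LYP-D3(BJ)/def2-SVP in the gas phase.

Where does the step lead? The step has a reaction energy of -33.7 kcal/mol in electronic energy between the minima at the two ends of the path at ωB97M-V/def2-TZVP//B3LYP-D3(BJ)/def2-SVP in the gas phase. It also shows a reaction energy of -29.2 kcal/mol in electronic energy between the minima at the two ends of the path at B3LYP-D3(BJ)/def2-SVP in the gas phase.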